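On the pyrone `O=c1o[cH:5][c:4](C(F)(F)F)[cH:8][cH:6]1`, C5 carries the ring oxygen, C6 is bonded to the ring carbonyl carbon, C4 carries the trifluoromethyl group, and C8 sits between C4 and C6. The alkyne `C[C:9]#[C:2]C=O` has a methyl group on C9 and the aldehyde group on C2. The whole step as drawn is `O=c1o[cH:5][c:4](C(F)(F)F)[cH:8][cH:6]1.C[C:9]#[C:2]C=O>>C[C:9]1=[C:2](C=O)[C@@H:5]2OC(=O)[C@H:6]1[CH:8]=[C:4]2C(F)(F)F`. The step drawn here, read from left to right, is a Diels-Alder reaction of a 2-pyrone with an alkyne.

Two bonds form, C6-C9 and C5-C2. C8-C4 rises to a double bond. C4-C5 drops to a single bond, and so does C6-C8. C9-C2 drops from a triple to a double bond.

The forecaster reasoned, mistakenly, that the ring oxygen pushed electron density onto C5 and that the carbonyl left C6 as the acceptor end of the diene; in fact these groups make C5 the acceptor end and C6 the more electron-rich one. The forecaster thought that the trifluoromethyl group drained the ring further. The forecaster argued, wrongly, that the methyl group and the aldehyde polarised the alkyne with C9 as its electron-rich carbon; C9, β to the aldehyde, is the electron-poor one. On those premises the forecaster expected C9 to pair with the supposedly electron-poor C6, so that C6-C9 would change before C5-C2. The path should run in a single stage with no intermediate. The forecaster reasoned that the barrier would carry the cost of withdrawing groups on both partners and of a reluctant alkyne. The forecaster thought that the stabilisation lost from the pyrone would add to that cost. The transition state should be central, since bond formation and ring distortion should progress together.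

Now the path itself. The level is B3LYP-D3(BJ)/def2-SVP in the gas phase and the energies are given in electronic energy, unless something else is named; a barrier is counted from the complex of the two partners. By bond order is meant the Wiberg bond order in the IAO basis.

The two bonds to watch are C6-C9 and C5-C2: at 4% of the stretch of the path in which the bonds change the electronic energy at B3LYP-D3(BJ)/def2-SVP in the gas phase is 14.2 kcal/mol above the complex of the two partners, with C6-C9 at 2.75 Å (bond order 0.05), C5-C2 at 2.50 Å (0.07).

Where does the transition state lie? The transition state lies at 38% of the stretch of the path in which the bonds change. The blind forecast that the transition state would be central does not hold: the two forming bonds have made 34% of their change in bond order at the transition state, on average: by that measure (under 40% early, over 60% late) it is early; where it lies on the way, in per cent of the stretch, is another measure.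

For the height of the climb, the calculation gives a barrier of 27.2 kcal/mol in electronic energy above the complex of the two partners at ωB97M-V/def2-TZVP//B3LYP-D3(BJ)/def2-SVP in the gas phase. Along the path itself the height is a barrier of 24.7 kcal/mol in electronic energy above the complex of the two partners at B3LYP-D3(BJ)/def2-SVP in the gas phase. The blind forecast of 23.0 kcal/mol for the barrier in electronic energy above the complex of the two partners at B3LYP-D3(BJ)/def2-SVP in the gas phase was 1.7 kcal/mol too low, which counts as a hit.

And the two forming bonds, do they change together or one after the other? The blind forecast that C6-C9 would change before C5-C2 along the path has the numbers leaning against it: the lengths and bond orders near both ends of the stretch put C5-C2 ahead, though not by enough on every measure for a firm call.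

Then the shape of the profile: the forecast that the path would run in one stage holds: the path has a single stage.

Back to C6-C9 and C5-C2: at 99% of the stretch of the path in which the bonds change the electronic energy at B3LYP-D3(BJ)/def2-SVP in the gas phase is 16.8 kcal/mol below the complex of the two partners, with C6-C9 at 1.66 Å (bond order 0.90), C5-C2 at 1.54 Å (0.95).

At 99% of that stretch the path is not yet at its end: the energy there lies 14.9 kcal/mol above the minimum at the product end of the path. Last comes a reaction energy of -31.7 kcal/mol in electronic energy between the minima at the two ends of the path at B3LYP-D3(BJ)/def2-SVP in the gas phase.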